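`[BH3-:6][NH3+:5].N#CC/[N:3]=[CH:8]/c1ccccc1`

The bonds H5-N3 and H6-C8 have to form, and the bonds H5-N5 and B6-H6 have to break, in the reaction as drawn: `[BH3-:6][NH3+:5].N#CC/[N:3]=[CH:8]/c1ccccc1>>[BH2:6][NH2:5].N#CC[NH:3][CH2:8]c1ccccc1`. As drawn, from left to right, this step is a transfer of two hydrogens from an amine borane to an imine. The amine borane `[BH3-:6][NH3+:5]` has boron and nitrogen joined by a single bond, and each of these atoms is drawn with a formal charge. B6 carries the negative charge and three hydrogens, H6 among them. N5 carries the positive charge and three hydrogens, H5 among them. H6 and H5 therefore stand on neighbouring atoms of one small molecule, one on boron and the other on nitrogen. The imine `N#CC/[N:3]=[CH:8]/c1ccccc1` has its double bond between N3 and C8, and these two atoms are the ones that receive the hydrogens. C8 bears one hydrogen and a phenyl ring. N3 bears no hydrogen; its other substituent is a methylene group, and that methylene group carries a cyano group. The phenyl ring, the methylene group and the cyano group have no bond among those that change. H5 leaves N5 and arrives at N3, while H6 leaves B6 and arrives at C8. Boron thus gives up a hydrogen to carbon, and nitrogen gives up a hydrogen to nitrogen. C8-N3 drops to a single bond. On the boron side the product is `[BH2:6][NH2:5]`, drawn uncharged, with two hydrogens on each of its two atoms. On the imine side the product is the secondary amine `N#CC[NH:3][CH2:8]c1ccccc1`, in which N3 now bears the former H5 and C8 now bears the former H6 as its second hydrogen. Barriers from the separated molecules, in electronic energy, in the gas phase, on geometries optimised at B3LYP-D3(BJ)/def2-SVP. This step's barrier reads 4.4 kcal/mol at B3LYP-D3(BJ)/def2-SVP and 11.4 kcal/mol at ωB97M-V/def2-TZVP, a move by +7.0 kcal/mol. Among the 44 steps of its class computed alike the median move is +7.1 kcal/mol; between +6.5 kcal/mol and +8.5 kcal/mol lie eight of ten: this step lies inside that span. In eight of ten or more of these steps the class's median, added to the barrier at B3LYP-D3(BJ)/def2-SVP, gave the barrier at ωB97M-V/def2-TZVP to within 1.4 kcal/mol: on a next step of the class computed alike allow for that much. Held against this step: the sum, 11.5 kcal/mol, lies 0.1 kcal/mol from the barrier at ωB97M-V/def2-TZVP, 11.4 kcal/mol: inside the allowance.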